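In `C[C@:3]1([C:4](=O)C(F)(F)F)[CH:5]=[CH:9][CH:8]=[CH:2]1>>C[C:3]1=[CH:2][CH:8]=[CH:9][C@@H:5]1[C:4](=O)C(F)(F)F` one bond has to be made, C4-C5, and one has to be broken, C4-C3. The step drawn here, read from left to right, is a [1,5]-sigmatropic shift of an acyl group around a cyclopentadiene ring. The reactant `C[C:3]1([C:4](=O)C(F)(F)F)[CH:5]=[CH:9][CH:8]=[CH:2]1` is a five-membered carbon ring with one saturated ring atom, C3. That atom carries four partners: a methyl group, the carbonyl carbon C4, and its two ring neighbours, C5 and C2, which differ only in their labels, so it is not a stereocentre. C4 carries the carbonyl oxygen and a trifluoromethyl group. The other four ring atoms, C5, C9, C8 and C2, each bear one hydrogen and make up the diene: a double bond between C5 and C9, another between C8 and C2, and the single bond C9-C8 between them. Reactant and product are isomers, and no atom enters or leaves. The acyl group stays intact as drawn, with its carbonyl and its trifluoromethyl group, and only its point of attachment on the ring changes, from C3 to the neighbouring atom C5. The ring bonds have to answer to that change. C5-C9 drops to a single bond, and C8-C2 drops to a single bond. C3-C2 rises to a double bond, and C9-C8 rises to a double bond. In the product `C[C:3]1=[CH:2][CH:8]=[CH:9][C@@H:5]1[C:4](=O)C(F)(F)F` the diene is new, and the methyl group now sits on the double-bonded ring atom C3, while C5 is the saturated stereocentre, bearing its hydrogen and the acyl group. On geometries from B3LYP-D3(BJ)/def2-SVP throughout: electronic energies in the gas phase, with barriers from the reactant at its lowest located minimum. The barrier of this step: 22.2 kcal/mol at M06-2X/def2-TZVP; 24.3 kcal/mol at ωB97M-V/def2-TZVP; the move, +2.1 kcal/mol. That move has a median of +1.5 kcal/mol in its class (60 steps computed alike) and runs from +1.1 kcal/mol to +1.9 kcal/mol in eight of ten: this step lies over the upper end of that span. For a next step of this class computed alike: add the class's median to the barrier at M06-2X/def2-TZVP and allow for 0.4 kcal/mol: so near the sum came to the barrier at ωB97M-V/def2-TZVP in eight of ten or more of these steps. For this step the sum did not come within the allowance: 23.7 kcal/mol, 0.6 kcal/mol from its barrier at ωB97M-V/def2-TZVP.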